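A: The forecaster reasoned that this would be a fragmentation through one ring. The reactant is `[H]/N=C(/NOC)OC`, and the labelled reaction is `[H]/N=[C:9](\[O:7][CH3:3])[NH:8]OC>>CO[N:8]=[C:9]=N.[O:7]=[CH2:3].[H][H]`.

B: Which atoms make up that ring?

A: Six of them: H3, C3, O7, C9, N8 and H8. As drawn, C3-H3 breaks, N8-H8 breaks and C9-O7 breaks, and H8-H3 forms as a new bond. What leaves is `C=O` and `[H][H]`, beside `CON=C=N`.

B: How did the forecaster get from that to a barrier?

A: The forecaster argued that pushing out dihydrogen should be costly because two strong bonds to hydrogen must break. It reasoned that the new bond between the hydrogens could only pay back once the two atoms stood close. The forecaster thought that the new pi bonds would appear only toward the end. It reasoned that lone pairs on O7 and on the imino nitrogen would help the carbon-oxygen bond to break. The forecaster pictured H8 leaving as something like a proton and H3 as something like a hydride, a polarity that it thought should help. It also reasoned that the products would give back little energy, so the cost was expected to stay.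

B: And the geometry at the saddle point?

A: The forecaster expected C3-H3 to be clearly stretched and C9-O7 to be stretched toward rupture. The forecaster concluded that the product bonds would be substantially formed and the reactant bonds substantially broken, so that the transition state should be late.

B: Then take the lengths, starting with the methyl hydrogen.

A: The calculation gives C3-H3 at 1.10 Å at the reactant end of the path and then C3-H3 at 1.50 Å at the transition state. On this length: the forecast of 1.50 Å for C3-H3 is exactly the calculated value and counts as a hit.

B: And the bond from C9 to O7?

A: Here the calculation gives C9-O7 at 1.36 Å at the reactant end of the path and then C9-O7 at 2.21 Å at the transition state. On this length: the forecast of 1.90 Å for C9-O7 is 0.31 Å shorter than the calculated value.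

B: What about the other hydrogen, H8?

A: At the saddle point the calculation finds N8-H8 at 1.35 Å and H8-H3 at 0.97 Å. The mode that carries the system over has a single imaginary frequency of 1223i cm-1.

B: Which stretches carry that mode?

A: According to the calculation, of the stretching of the four forming and breaking bonds in the imaginary mode, N8-H8 makes up 44%, and of the stretching of the four forming and breaking bonds in the imaginary mode, C9-O7 makes up 1%.

B: Lengths are one measure. How far have the bonds changed electronically?

A: A convention is needed for that: by bond order is meant the Wiberg bond order in the IAO basis, by charge the IAO charge, at B3LYP-D3(BJ)/def2-SVP. By the calculation, C9-O7 has covered 84% of the way to its product bond order at the transition state, and H8-H3 has covered 43% of the way to its product bond order. The calculation also finds that C3-H3 has covered 59% of the way to its product bond order, and N8-H8 has covered 54% of the way to its product bond order.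

B: Is the sequence along the path settled for these?

A: In the calculation, along the path C3-H3 lags behind C9-O7, and along the path C3-H3 and N8-H8 change together. As for the whole course, along the path the bonds change in one stage.

B: And the average over all four?

A: The calculation says that the four forming and breaking bonds have made 60% of their change in bond order on average at the transition state. On the position of the saddle point: the blind forecast that the transition state would be late does not hold: the saddle point is central.

B: Now the energies. What is the convention?

A: For every energy, barriers are counted from the minimum at the reactant end of the path; unless something else is named they are given in electronic energy, in the gas phase, at ωB97M-V/def2-TZVP//B3LYP-D3(BJ)/def2-SVP. The calculation gives a 48.8 kcal/mol reaction energy in electronic energy between the minima at the two ends of the path at ωB97M-V/def2-TZVP//B3LYP-D3(BJ)/def2-SVP in the gas phase.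

B: How high is the barrier with the other functionals?

A: The calculation gives a barrier in electronic energy above the minimum at the reactant end of the path at B3LYP-D3(BJ)/def2-SVP in the gas phase that comes to 79.6 kcal/mol. A second functional gives a barrier in electronic energy above the minimum at the reactant end of the path at M06-2X/def2-TZVP//B3LYP-D3(BJ)/def2-SVP in the gas phase that comes to 89.4 kcal/mol.

B: And the one the forecast was asked about?

A: There the calculation gives a barrier in electronic energy above the minimum at the reactant end of the path at ωB97M-V/def2-TZVP//B3LYP-D3(BJ)/def2-SVP in the gas phase that comes to 87.4 kcal/mol. On the barrier: the blind forecast of 72.0 kcal/mol for the barrier in electronic energy above the minimum at the reactant end of the path at ωB97M-V/def2-TZVP//B3LYP-D3(BJ)/def2-SVP in the gas phase lies 15.4 kcal/mol under the calculated value.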